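Bonds to make and break, read straight off the labels: `CN(C)C(=O)[C:9](/[CH:8]=[CH:2]\[CH:1]=[CH:6]\C)=[C:4]=O>>CN(C)C(=O)[C:9]1=[CH:8][CH:2]=[CH:1][C@H:6](C)[C:4]1=O`. As drawn, from left to right, this step is a six-electron ring closure of a dienylketene to a cyclohexa-2,4-dienone. Note to self: C4-C6 forms, and that is the new bond to keep in view. Drawn as a bond between atoms, nothing comes apart. The rest of the change is a reshuffling of double bonds along the chain, so take it bond by bond. C4-C9 drops to a single bond. C9-C8 rises to a double bond. C8-C2 drops to a single bond. C2-C1 rises to a double bond. C1-C6 drops to a single bond. The reactant is an open chain with the ketene unit at one end and the methyl-bearing carbon C6 at the other. In the drawing, C9 and C1 are cis across the C8-C2 double bond. The product is a cyclic ketone, its ring made of six carbons: C4, C9, C8, C2, C1 and C6. Now the reacting atoms. C6 bears the methyl group and one hydrogen; it starts as an alkene carbon and ends as a saturated stereocentre, drawn with one defined configuration. C4 bears the oxygen and passes from ketene carbon to ketone carbon. The dimethylamide group stands on C9, the ring neighbour of C4. In this class one molecule becomes another; a reaction energy here is the product side's energy less the reactant side's, taken between the reactant and the product, each at its lowest located minimum; everything here is at B3LYP-D3(BJ)/def2-SVP in the gas phase, the geometries and harmonic frequencies too. A correction of +1.9 kcal/mol leads from this step's reaction energy of -22.9 kcal/mol in electronic energy to -21.0 kcal/mol with zero-point energy. Every vibration keeps some energy even at absolute zero, its zero-point energy; no molecule is gained or lost here, so the correction reflects stiffer or softer vibrations, not more or fewer of them. Taking every class together, over 14,077 computed steps in which one molecule becomes another, none larger than 26 non-hydrogen atoms, 0.0 kcal/mol is the median correction, and from -0.9 kcal/mol to +1.8 kcal/mol lie four in five; for any such step of a class not counted here the electronic reaction energy stands as the estimate; margin 1.8 kcal/mol. Within the class, over 127 counted steps, the correction has its median at +1.8 kcal/mol; +1.6 kcal/mol to +2.3 kcal/mol holds four of five; this step's own correction lies inside that range. The finer rule puts the reaction energy with zero-point energy of a further step of the class at its electronic reaction energy plus 1.8 kcal/mol, margin 0.5 kcal/mol, as far as that range reaches from the median; such a margin covers the correction alone and says nothing of how accurate either reaction energy is. This step by the coarser rule: -22.9 kcal/mol unchanged, against -21.0 kcal/mol from the calculation, a gap of 1.9 kcal/mol, outside that rule's margin of 1.8 kcal/mol. The class's rule, worked likewise: -22.9 kcal/mol plus 1.8 kcal/mol gives -21.1 kcal/mol, 0.1 kcal/mol from the computed -21.0 kcal/mol, inside the class's margin of 0.5 kcal/mol; on this step the class's rule is the closer of the two.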